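The forecaster saw the structures, the bonds that change, the level and the medium of the calculation, and it saw no number from the calculation itself: no energy, no length, no bond order.

The step on the page is `C/[C:4](C1OCCO1)=[S+:7]\[O-:3].COC(=O)[CH:9]=[CH2:2]>>COC(=O)[C@H:9]1[O:3][S:7][C@@:4](C)(C2OCCO2)[CH2:2]1`.

The step drawn here, read from left to right, is a 1,3-dipolar cycloaddition of a sulfine (a thiocarbonyl oxide) to an alkene.

Partner A is `C/[C:4](=[S+:7]\[O-:3])C1OCCO1`, which bears O3, C4 and S7, and partner B is `[CH2:2]=[CH:9]C(=O)OC`, which bears C2 and C9.

Start with what the drawing shows. In partner A the chain runs from C4 through S7 to O3, with a formal plus charge on S7 and a formal minus charge on O3. C4 carries a methyl group and a five-membered ring with two oxygens. In partner B, C2 is the bare methylene end of the alkene, and C9 is the end that carries the ester group. Two bonds form, C4-C2 and O3-C9. C4-S7 drops to a single bond, and C2-C9 drops to a single bond. The product ring holds C4, S7, O3, C9 and C2, so it has five atoms, with S7 and O3 still joined to each other. C4 ends up bonded to the methyl group, to the carbon of the oxygen-bearing ring, to S7 and to C2.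

The forecaster reasoned that C2 would be the electrophilic end of the alkene. It expected C4 to be the nucleophilic end of the three-atom unit. It also expected C9 to be less electrophilic because of the ester group it carries, so O3-C9 should stay clearly longer than C4-C2 at the transition state. It guessed a distance for each of the two forming bonds. The forecaster thought the groups on C4 would push the barrier up, since C4 should end as a quaternary centre. It guessed a figure for that barrier, counted from the complex of the two partners. The forecaster reasoned that the leading carbon-carbon bond would already be well engaged at the transition state. It concluded that the transition state would be central.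

Now the calculation. The transition state is endo, with the ester carbonyl group s-cis to the reacting C2-C9 double bond, and the reacting atoms form a ring of five atoms. The saddle point carries a single imaginary frequency of 360i cm-1, and the path has a single stage.

Take the new carbon-carbon bond, where the optimised structure has C4-C2 measuring 2.11 Å at the transition state. The forecast of 2.15 Å for C4-C2 was 0.04 Å too long, which counts as a hit.

The new carbon-oxygen bond comes next, with O3-C9 measuring 2.27 Å. The forecast of 2.45 Å for O3-C9 was 0.18 Å too long.

At the other end of the path the finished ring has C4-C2 measuring 1.54 Å at the product end of the path and O3-C9 measuring 1.41 Å.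

Distances are one measure, and bond orders are another. By bond order is meant the Wiberg bond order in the IAO basis, by charge the IAO charge, at B3LYP-D3(BJ)/def2-SVP.

How far has each new bond come? The saddle point has a C4-C2 bond order of 0.46 at the transition state and an O3-C9 bond order of 0.25. The bonds already present in the two partners stand at a C4-S7 bond order of 1.22, a C2-C9 bond order of 1.46 and an S7-O3 bond order of 1.18. Against the finished ring, C4-C2 has made 47% of its change in bond order, and O3-C9 has made 26% of its change in bond order. On average the two forming bonds stand at 36% of their change in bond order, with a synchronicity of 0.71 at the transition state. The blind forecast that the transition state would be central does not hold: the transition state is early.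

Along the path O3-C9 lags behind C4-C2. Of the stretching of the two forming bonds in the imaginary mode, C4-C2 makes up 68%.

Next come the energies. What follows is electronic energy at ωB97M-V/def2-TZVP on geometries from B3LYP-D3(BJ)/def2-SVP in the gas phase wherever nothing else is named, with each barrier counted from the complex of the two partners.

For the frontier orbitals of the two partners, the gap from the HOMO of partner B to the LUMO of partner A at B3LYP-D3(BJ)/def2-SVP, 5.6 eV, is larger than the gap from the HOMO of partner A to the LUMO of partner B at B3LYP-D3(BJ)/def2-SVP, 5.2 eV.

Each molecule also has to change shape to reach the saddle point, and the electronic distortion energy of partner B at B3LYP-D3(BJ)/def2-SVP in the gas phase, 8.8 kcal/mol, is smaller than that of partner A, 21.9 kcal/mol.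

The balance against the separated molecules goes like this: the 21.9 kcal/mol of electronic energy to distort partner A, the 8.8 kcal/mol of electronic energy to distort partner B and the electronic interaction energy of -24.2 kcal/mol between them add up to the barrier of 6.5 kcal/mol in electronic energy above the separated molecules at B3LYP-D3(BJ)/def2-SVP in the gas phase.

From one end of the path to the other there is a -27.0 kcal/mol reaction energy in electronic energy between the minima at the two ends of the path at ωB97M-V/def2-TZVP//B3LYP-D3(BJ)/def2-SVP in the gas phase.

The main figure for this step is a barrier of 26.9 kcal/mol in electronic energy above the complex of the two partners at ωB97M-V/def2-TZVP//B3LYP-D3(BJ)/def2-SVP in the gas phase. The blind forecast of 17.0 kcal/mol for the barrier in electronic energy above the complex of the two partners at ωB97M-V/def2-TZVP//B3LYP-D3(BJ)/def2-SVP in the gas phase was 9.9 kcal/mol too low.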